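`F[Si:9](F)(F)[CH2:2]/[CH:1]=[CH:4]/C1CCC1`

Where does Si9 stand at the top of the path in `F[Si:9](F)(F)[CH2:2]/[CH:1]=[CH:4]/C1CCC1>>F[Si:9](F)(F)[C@H:4](C1CCC1)[CH:1]=[CH2:2]`? As drawn, from left to right, this step is a 1,3-silyl shift of an allylsilane.

Reading the drawing: Si9 carries three fluorines and sits on C2, a methylene end. C2 is joined to C1, and C1 is double-bonded to C4, which carries the cyclobutyl ring. On the right-hand side, Si9 sits on C4 and the methylene end belongs to a terminal alkene. Si9-C4 forms and Si9-C2 breaks. In the same step, C2-C1 rises to a double bond and C1-C4 drops to a single bond. Open questions for me: how far is Si9 from each carbon at the saddle point? How far has each bond changed there? Does charge shift between the two carbon ends? And what does the whole move cost?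

Distances come next. The reactant has Si9-C2 at 1.85 Å at the reactant end of the path, and the product has Si9-C4 at 1.86 Å at the product end of the path. The optimised saddle point has Si9-C4 at 2.16 Å and Si9-C2 at 2.17 Å at the transition state.

For the numbers to come, charges are IAO charges and bond orders are Wiberg bond orders in the IAO basis. The two bonds at silicon show a bond order of 0.35 for Si9-C4 at the transition state and a bond order of 0.36 for Si9-C2. Si9-C4 stands at 41% of its change in bond order, and Si9-C2 stands at 59% of its change in bond order. On average the two forming and breaking bonds stand at 50% of their change in bond order, and the saddle point is central. The carbon frame between them has a bond order of 1.28 for C2-C1 at the transition state and a bond order of 1.28 for C1-C4. As for the shape of the whole move, the path runs in one stage.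

Now the charge question. The path begins with C2 with a charge of -0.58 e at the reactant end of the path and C4 with a charge of -0.13 e. The saddle point has C2 with a charge of -0.48 e at the transition state and C4 with a charge of -0.30 e. Silicon itself appears as Si9 with a charge of 1.77 e at the reactant end of the path and as Si9 with a charge of 1.77 e at the transition state.

Last question, the cost. For the energies, the level here is B3LYP-D3(BJ)/def2-SVP in the gas phase and the kind of energy enthalpy, save where another is named; a barrier is measured from the minimum at the reactant end of the path. The calculation gives a barrier of 44.6 kcal/mol at B3LYP-D3(BJ)/def2-SVP in the gas phase, in enthalpy, above the minimum at the reactant end of the path. The step ends with a 1.9 kcal/mol reaction energy at B3LYP-D3(BJ)/def2-SVP in the gas phase, in enthalpy, between the minima at the two ends of the path.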